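A: Here are the structures: `c12c(C[N:6]([C@H]3C[C@H](C3)N=C=S)C2)ccc(-c2ccc(c(c2)F)OC)c1.C[CH2:4][Br:1]>>COc1ccc(-c2ccc3c(c2)C[N@+:6]([C@H]2C[C@@H](N=C=S)C2)([CH2:4]C)C3)cc1F.[Br-:1]`. The forecaster reasoned that the lone pair on N6 should attack C4 from the side opposite Br1, and that bromide should leave.

B: How do you class that step?

A: The change drawn is a halide displacement at carbon by a tertiary amine.

B: What did the forecaster make of the two neutral partners?

A: The forecaster reasoned that they would become an ammonium cation and a bromide anion, with only the attraction between the ions to offset that separation. It expected a strongly polar and fairly late transition state because the carbon-bromine bond would have to stretch far before enough charge reached the leaving group.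

B: And the nitrogen?

A: The forecaster judged N6 a reasonably good nucleophile. The five-membered ring should ease access to the lone pair, and the cyclobutyl substituent should add moderate resistance.

B: What about the carbon under attack?

A: The forecaster reasoned that the methyl group on C4 would raise the barrier at the five-coordinate carbon. It expected the free energy to add a little more because the transition state should be tightly ordered.

B: And the two changing bonds?

A: The forecaster expected a strongly stretched C4-Br1 and a fairly short N6-C4 at a product-like transition state.

B: Now the calculation. On what footing do its numbers stand?

A: Values are gas-phase free energy (298 K, 1 atm, low modes after Grimme), counted from the two partners' complex, if nothing else is said. Both geometries and energies are those of OrbMol v2, which is a neural network potential.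

B: What is the barrier?

A: The step has a 31.8 kcal/mol barrier. The blind guess of 26.0 kcal/mol for the barrier lay 5.8 kcal/mol too low. The barrier is that of one initial conformer.

B: How do the two bonds look at the transition state?

A: GFN2-xTB gave the Wiberg bond orders and the charges. The saddle point shows a bond order of 0.35 for N6-C4 at the saddle and a bond order of 0.53 for C4-Br1.

B: Give me the breaking bond in lengths.

A: The reactant has a C4-Br1 length of 1.95 Å in the path's first minimum. The saddle point has C4-Br1 at 2.52 Å in the transition structure. The guess of 2.55 Å for C4-Br1 proved 0.03 Å too long.

B: And the forming bond?

A: The product has N6-C4 at 1.51 Å at the path's product end. The computed saddle point shows N6-C4 at 1.97 Å at the transition state. The guess of 2.05 Å for N6-C4 was 0.08 Å too long. The potential was built to copy ωB97M-V with def2-TZVPD.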